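`CC(C)/[CH:3]=[CH:7]/[CH2:9][SiH3:8]`

A: Si8-C3 has to form and Si8-C9 has to break. The reaction as drawn is `CC(C)/[CH:3]=[CH:7]/[CH2:9][SiH3:8]>>CC(C)[C@H:3]([CH:7]=[CH2:9])[SiH3:8]`.

B: As drawn, from left to right, this step is a 1,3-silyl shift of an allylsilane.

A: Read the left side along the chain. C9 is a methylene carbon that carries the silyl group through Si8, and it is joined to C7. C7 is double bonded to C3, and C3 carries the isopropyl group and one hydrogen. C3 has no bond to silicon on this side.

B: And the right side?

A: Si8 sits on C3, which also carries the isopropyl group, one hydrogen and C7, and the drawing gives C3 a defined stereocentre. C7 is double bonded to C9, which is now a methylene end with no bond to silicon.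

B: So the silyl group goes across a chain of three carbons, C9, C7 and C3, and Si8 keeps its three hydrogens on both sides. What happens to the chain itself?

A: C9-C7 rises to a double bond and C7-C3 drops to a single bond. Each side has one carbon-carbon double bond in the chain and one carbon-silicon bond. The bonds of the isopropyl group stay as they are in the drawing.

B: Then we can walk the path. What terms do we use?

A: For the path, the level is B3LYP-D3(BJ)/def2-SVP in the gas phase and the energies are given in electronic energy, unless something else is named; a barrier is counted from the minimum at the reactant end of the path. By bond order is meant the Wiberg bond order in the IAO basis, by charge the IAO charge.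

B: What do Si8-C3 and Si8-C9 look like on the climb?

A: At 26% of the stretch of the path in which the bonds change the electronic energy at B3LYP-D3(BJ)/def2-SVP in the gas phase is 39.2 kcal/mol above the minimum at the reactant end of the path, with Si8-C3 at 2.51 Å (bond order 0.09), Si8-C9 at 2.08 Å (0.66).

B: Where does the transition state lie?

A: The transition state comes at 50% of the stretch of the path in which the bonds change.

B: And what do Si8-C3 and Si8-C9 look like there?

A: At 50% of the stretch of the path in which the bonds change the electronic energy at B3LYP-D3(BJ)/def2-SVP in the gas phase is 51.0 kcal/mol above the minimum at the reactant end of the path, with Si8-C3 at 2.31 Å (bond order 0.27), Si8-C9 at 2.32 Å (0.27).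

B: What does the progress of the bond changes say about that transition state?

A: Judged by how far the bond changes have come at the transition state, 50% on average (under 40% early, over 60% late), the transition state is central; the per cent of the stretch says where it lies on the way, which is another measure.

B: How high is the barrier?

A: The calculation gives a barrier of 51.0 kcal/mol in electronic energy above the minimum at the reactant end of the path at B3LYP-D3(BJ)/def2-SVP in the gas phase. Beside it stands a barrier of 48.8 kcal/mol in electronic energy above the minimum at the reactant end of the path at ωB97M-V/def2-TZVP//B3LYP-D3(BJ)/def2-SVP in the gas phase. The path has a single stage.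

B: Past the transition state, what do Si8-C3 and Si8-C9 look like?

A: At 98% of the stretch of the path in which the bonds change the electronic energy at B3LYP-D3(BJ)/def2-SVP in the gas phase is 20.8 kcal/mol above the minimum at the reactant end of the path, with Si8-C3 at 1.97 Å (bond order 0.82), Si8-C9 at 2.78 Å (0.05). In the calculation, the point at 98% of that stretch is not the path's end: its energy stands 16.8 kcal/mol above the minimum at the product end of the path. The step comes with a 4.0 kcal/mol reaction energy in electronic energy between the minima at the two ends of the path at B3LYP-D3(BJ)/def2-SVP in the gas phase.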